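`C[C:4](C)([NH2:1])[C@H:5](N)[C:6]#N`

Which bonds have to be made and broken here? Read N1-C6, C5-C6 and C4-N1 off the labels of `C[C:4](C)([NH2:1])[C@H:5](N)[C:6]#N>>C[C:4](C)=[CH:5]N.N#[C:6][NH2:1]`. A carbon-nitrogen bond forms, a carbon-carbon bond breaks, a carbon-nitrogen bond breaks and a carbon-carbon single bond becomes a double bond: this step and the other members of its class, steps that start from one molecule, taken from two public data sets and computed anew, share this pattern of bonds. In the steps of one class the same bonds change and the same ones share an atom; the members have at most 10 non-hydrogen atoms.

Now take the reactant, `C[C:4](C)([NH2:1])[C@H:5](N)[C:6]#N`. What do you have in front of you? One open chain, joined through the single bond C4-C5. C4 carries two methyl groups and the amino nitrogen N1, and it has no hydrogen. C5 carries one hydrogen, a second amino group and the cyano group, whose carbon is C6, and you can see that C5 is drawn as a stereocentre. Where does N1 end up? On C6, two bonds along the chain from C4. N1-C6 forms, C5-C6 breaks, C4-N1 breaks, and C4-C5 rises to a double bond. At the saddle point the reacting atoms form a ring of four atoms: N1, C4, C5 and C6. And what do you get from the one molecule? Two molecules. The first, `C[C:4](C)=[CH:5]N`, is an alkene in which C4 bears the two methyl groups and C5 bears a hydrogen and the amino group. The second, `N#[C:6][NH2:1]`, is cyanamide, in which C6 now bears N1 as its amino group.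

The geometries come from B3LYP-D3(BJ)/def2-SVP; the barriers, electronic energies in the gas phase, count from the minimum at the reactant end of the path. From B3LYP/def2-SVP to B3LYP-D3(BJ)/def2-SVP this step's barrier goes from 67.5 kcal/mol to 67.7 kcal/mol: by +0.2 kcal/mol. Of its class 419 steps are computed alike: for them that move has a median of -0.5 kcal/mol, and eight of ten lie between -1.5 kcal/mol and +0.1 kcal/mol: this step lies over the upper end of that span. The class's median move, -0.5 kcal/mol, is small: what counts on a next step of this class computed alike is the allowance: the barrier at B3LYP/def2-SVP with the median added came within 1.0 kcal/mol of the barrier at B3LYP-D3(BJ)/def2-SVP in eight of ten or more of these steps. With nothing added this step's barriers at B3LYP/def2-SVP and at B3LYP-D3(BJ)/def2-SVP lie 0.2 kcal/mol apart; once the median is added the distance is 0.7 kcal/mol (the sum: 67.0 kcal/mol): within the allowance; on this step the median added makes the miss larger, not smaller; the allowance is the greater distance from the median to an end of the span, so a step past the end nearer the median may still lie within it. This step belongs to the 419 steps counted.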